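`O=[C:3]=[CH:4]F.CO[C:8](OC)=[CH2:2]`

Which bonds have to be made and which have to be given up among C2, C3, C4 and C8 is read from the reaction as drawn: `O=[C:3]=[CH:4]F.CO[C:8](OC)=[CH2:2]>>CO[C:8]1(OC)[C:3](=O)[C@@H:4](F)[CH2:2]1`. The step drawn here, read from left to right, is a [2+2] cycloaddition of a ketene with an alkene to a cyclobutanone. The left side holds two separate molecules. One is fluoroketene, in which C3 is the central carbon of the ketene unit and C4 is its terminal carbon, carrying one fluorine and one hydrogen. The other is a dimethoxyethene: both methoxy groups stand on C8, and C2 is a methylene end. The right side holds a single molecule, a cyclobutanone with a ring of four carbon atoms. Two bonds form: C4-C2 joins the fluorine-bearing carbon to the methylene end, and C3-C8 joins the central ketene carbon to the methoxy-bearing carbon. No pair of atoms is separated outright: C4-C3 drops to a single bond, and C8-C2 drops to a single bond. The ring runs from C8 through C3, C4 and C2 back to C8. In it, C3 is the carbonyl carbon, while C2, C4 and C8 are saturated. C8 is a ketal carbon, and C4 is the one stereocentre of the drawing, with a defined configuration. In this class two molecules become one; the level is B3LYP-D3(BJ)/def2-SVP in the gas phase, for geometries and harmonic frequencies too; for both reaction energies the reactant side's energy is taken off the product side's: a difference between the separate, relaxed molecules of the two sides; 298.15 K, every species an ideal gas at 1 atm. For this step the calculation gives a reaction energy of -36.4 kcal/mol in electronic energy and of -19.5 kcal/mol in free energy: its correction is +16.9 kcal/mol. By itself the entropy term is +14.1 kcal/mol: of two molecules' translation and rotation only one molecule's is left in the product; the rest of the correction, +2.8 kcal/mol, is zero-point energy and thermal enthalpy. Class aside, over 22,021 computed steps in which two molecules become one, none larger than 28 non-hydrogen atoms, the median of the corrections is +18.1 kcal/mol and four in five fall between +16.1 kcal/mol and +19.7 kcal/mol; for a step whose class is not counted, that gives: electronic reaction energy plus 18.1 kcal/mol, margin 2.0 kcal/mol. The margin is too narrow for some kinds of joining, though, whose correction is only about 15 kcal/mol. In this one class 85 steps are counted: median correction +17.1 kcal/mol, four fifths of them between +16.0 kcal/mol and +18.3 kcal/mol; this step lies inside that range. The reaction energy in free energy of a further step of this class is estimated by its electronic reaction energy plus 17.1 kcal/mol, the margin being 1.2 kcal/mol, that range's farthest reach from its median; what the margin covers is the correction's spread, not the error of a reaction energy. The coarser rule, worked on this step, gives -18.3 kcal/mol where the calculation has -19.5 kcal/mol: 1.2 kcal/mol apart, inside the coarser rule's margin of 2.0 kcal/mol. The class's rule on this step: -36.4 kcal/mol plus 17.1 kcal/mol gives -19.3 kcal/mol, 0.2 kcal/mol from the computed -19.5 kcal/mol, inside the class's margin of 1.2 kcal/mol; here the class's rule comes nearer.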